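`COC(=O)C[C@:7]1([C:8](C)=O)[CH:2]=[CH:6][CH:4]=[CH:9]1>>COC(=O)C[C:7]1=[CH:9][CH:4]=[CH:6][C@@H:2]1[C:8](C)=O`

`C[C:8](=O)[C@@:7]1(c2ccoc2)[CH:2]=[CH:6][CH:4]=[CH:9]1>>C[C:8](=O)[C@@H:2]1[C:7](c2ccoc2)=[CH:9][CH:4]=[CH:6]1`

The two reactions drawn here belong to one class: read from left to right, each is a [1,5]-sigmatropic shift of an acyl group around a cyclopentadiene ring.

One change separates the two structures: the group on C7. In the (methoxycarbonyl)methyl member it is a methylene carrying a methyl ester; in the 3-furyl member it is a furan ring attached through its third position. Everything else is common. Each reactant is a cyclopentadiene whose saturated ring carbon, C7, bears that group and an acetyl group, attached through its carbonyl carbon C8. The ring double bonds are C2-C6 and C4-C9, and C2 and C9 are the ring neighbours of C7. Same bond changes in both reactions: C8-C2 forms and C8-C7 breaks, so the acetyl group leaves C7 for the neighbouring C2. Within the ring, C2-C6 drops to a single bond, C4-C9 drops to a single bond, C7-C9 rises to a double bond and C6-C4 rises to a double bond. The changed group sits directly on a reacting atom, C7, the atom whose bond to C8 breaks. None of the group's own bonds is drawn as changing. Products: cyclopentadienes again, with C2 now the saturated ring carbon, holding a hydrogen and the acetyl group, and C7 a double-bonded ring carbon still carrying the varied group.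

Every barrier below is an electronic energy in the gas phase; the energies at both levels rest on the geometries optimised at B3LYP-D3(BJ)/def2-SVP; for either member a barrier is the height above the reactant at its lowest located minimum; a gap is called only where it is larger than 1.0 kcal/mol. At B3LYP-D3(BJ)/def2-SVP the calculation gives 20.3 kcal/mol for the (methoxycarbonyl)methyl member and 19.0 kcal/mol for the 3-furyl member; between the two lies a gap of 1.3 kcal/mol, the 3-furyl member being the lower. For the (methoxycarbonyl)methyl member the barrier at B3LYP-D3(BJ)/def2-TZVP is 20.6 kcal/mol, for the 3-furyl member it is 19.3 kcal/mol, a gap of 1.3 kcal/mol with the 3-furyl member as the lower. The change from B3LYP-D3(BJ)/def2-SVP to B3LYP-D3(BJ)/def2-TZVP moves the (methoxycarbonyl)methyl member's barrier by +0.3 kcal/mol and the 3-furyl member's by +0.3 kcal/mol: taken as the 3-furyl member's barrier less the (methoxycarbonyl)methyl member's, the gap is -1.3 kcal/mol before the change and after, the same to the tenth. Among 155 counted pairs that 129 reactions of the class form, a single barrier moves by a median of 0.4 kcal/mol, the gap of a pair by a median of 0.2 kcal/mol, signs left aside; eight of ten gaps stay within 0.5 kcal/mol; the order that is called at B3LYP-D3(BJ)/def2-SVP, in 65 pairs, stands at B3LYP-D3(BJ)/def2-TZVP in 61, is turned round in none and is too close to call in 4; this pair is among those counted. Where a further pair of the class comes in, the gap at B3LYP-D3(BJ)/def2-SVP carries over to B3LYP-D3(BJ)/def2-TZVP as it is, within 0.5 kcal/mol in eight cases of ten; a barrier by itself moves by 0.4 kcal/mol in the median, at least twice as far as a gap (0.2 kcal/mol); none of these numbers says how accurate either level is. For this pair the gap's move is 0.0 kcal/mol: within the 0.5 kcal/mol that covers eight cases of ten; the 3-furyl member has the lower barrier at B3LYP-D3(BJ)/def2-SVP and at B3LYP-D3(BJ)/def2-TZVP alike: the order holds.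

How often such an estimate holds was counted on some computed cases of the class; for further cases it may hold less often.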